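Five reacting atoms make the ring at the saddle point, the ring in which the bonds change, and I read them off the reaction as drawn: `Clc1ccccc1[N:9]=[N+:3]=[N-:2].CO/[CH:5]=[CH:7]/[N+](=O)[O-]>>CO[C@@H:5]1[N:2]=[N:3][N:9](c2ccccc2Cl)[C@H:7]1[N+](=O)[O-]`.

As drawn, from left to right, this step is a 1,3-dipolar cycloaddition of an azide to an alkene.

I go round the ring: N9, N3, N2, C5, C7. N9 carries the chlorophenyl ring. N2 is the terminal nitrogen of the azide. C5 carries the methoxy group. C7 carries the nitro group. Each of C5 and C7 keeps its hydrogen. Two bonds form: N9-C7 closes on one side and N2-C5 closes on the other. N9-N3 drops to a single bond. C7-C5 drops to a single bond.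

Now I fix the geometries. The saddle point and the minima on both sides were optimised at B3LYP-D3(BJ)/def2-SVP. Every other level is a single point on those geometries. Three things are open. How high is this saddle point at each level? Where does the product lie at each level? How far does each barrier differ from the one at the geometry's own level?

Unless something else is named, an energy here is an electronic energy at B3LYP-D3(BJ)/def2-SVP in the gas phase and a barrier is counted from the separated molecules. I start with the level of the geometries, and the calculation gives a barrier of 16.6 kcal/mol in electronic energy above the separated molecules at B3LYP-D3(BJ)/def2-SVP in the gas phase. Now I change the level. The next single point brings a barrier of 19.1 kcal/mol in electronic energy above the separated molecules at M06-2X/6-31G(d)//B3LYP-D3(BJ)/def2-SVP in the gas phase. I turn to another level and write down a barrier of 20.6 kcal/mol in electronic energy above the separated molecules at ωB97X-D/6-311+G(d,p)//B3LYP-D3(BJ)/def2-SVP in the gas phase. Then I swap the basis set and have a barrier of 20.6 kcal/mol in electronic energy above the separated molecules at ωB97X-D/def2-SVP//B3LYP-D3(BJ)/def2-SVP in the gas phase.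

Now the other end of the step, the product. I begin again with the level of the geometries and note a -22.7 kcal/mol reaction energy in electronic energy between the separate, relaxed molecules of the two sides at B3LYP-D3(BJ)/def2-SVP in the gas phase. The next single point brings a -29.9 kcal/mol reaction energy in electronic energy between the separate, relaxed molecules of the two sides at M06-2X/6-31G(d)//B3LYP-D3(BJ)/def2-SVP in the gas phase. I go on to a -28.2 kcal/mol reaction energy in electronic energy between the separate, relaxed molecules of the two sides at ωB97X-D/6-311+G(d,p)//B3LYP-D3(BJ)/def2-SVP in the gas phase. The list closes with a -29.8 kcal/mol reaction energy in electronic energy between the separate, relaxed molecules of the two sides at ωB97X-D/def2-SVP//B3LYP-D3(BJ)/def2-SVP in the gas phase.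

Back to the barrier. I set each value against the one at the level of the geometries, taking the levels in the same order, one at a time.

From B3LYP-D3(BJ)/def2-SVP to M06-2X/6-31G(d)//B3LYP-D3(BJ)/def2-SVP the barrier, counted from the separated molecules, rises by 2.5 kcal/mol; both barriers are in electronic energy in the gas phase. I note that and move on. Next, from B3LYP-D3(BJ)/def2-SVP to ωB97X-D/6-311+G(d,p)//B3LYP-D3(BJ)/def2-SVP the barrier, counted from the separated molecules, rises by 4.0 kcal/mol; both barriers are in electronic energy in the gas phase. And for the final level, from B3LYP-D3(BJ)/def2-SVP to ωB97X-D/def2-SVP//B3LYP-D3(BJ)/def2-SVP the barrier, counted from the separated molecules, rises by 4.0 kcal/mol; both barriers are in electronic energy in the gas phase.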